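Question: for the endo cycloaddition `C[C:6]([CH:5]=[CH2:7])=[CH2:4].O=C1N(C2CC2)C(=O)[CH:9]=[CH:1]1>>C[C:6]1=[CH:5][CH2:7][C@H:1]2C(=O)N(C3CC3)C(=O)[C@H:9]2[CH2:4]1`, how high is the barrier, how long are the two forming bonds at the saddle point, and where on the way from reactants to product does that saddle point lie?

The forecaster could see the drawn structures, the list of bonds that change, the method and the medium. It could see no energy, no distance and no bond order from the calculation. The drawn structures tell the following. Partner A is `[CH2:7]=[CH:5][C:6](=[CH2:4])C`, which bears C4, C5, C6 and C7, and partner B is `O=C1[CH:1]=[CH:9]C(=O)N1C1CC1`, which bears C1 and C9. In partner A a methyl group stands on C6, and the four labelled carbons run in a chain from C4 through C6 and C5 to C7. In partner B the carbons C1 and C9 share a double bond inside a five-membered ring, each of them next to a carbonyl group, and the ring nitrogen carries a cyclopropyl group. C7-C1 forms and C4-C9 forms. C5-C6 rises to a double bond. C7-C5 drops to a single bond, C6-C4 drops to a single bond, and C1-C9 drops to a single bond. The reacting atoms make a ring of six atoms at the transition state.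

From this the forecaster reasoned toward the barrier. It reasoned that the two carbonyl groups would make partner B a strong acceptor of electrons and that the methyl group would make partner A a somewhat better donor. The forecaster concluded that the pairing should keep the barrier moderate for a thermal cycloaddition. It also expected that bringing two separate molecules into one would cost entropy, so that the free energy of activation should come out higher than the electronic pairing alone would give.

On the lengths, the forecaster thought that the methyl group on C6 would make C4 the more nucleophilic end of partner A. It therefore expected C4-C9 to be the shorter of the two forming bonds at the saddle point. The forecaster judged that the difference should stay mild, since it pictured partner B as symmetric. Both distances were expected in the range usual for a cycloaddition of this kind.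

On the position, the forecaster assumed that the reaction would release energy. It inferred that the saddle point should then come early.

Now the calculation, beginning with the geometry. The optimised saddle point has a single imaginary frequency of 413i cm-1, and it shows a C7-C1 distance of 2.31 Å at the transition state. For this bond, the forecast of 2.30 Å for C7-C1 was 0.01 Å too short, which counts as a hit. The same optimised structure has a C4-C9 distance of 2.26 Å. The forecast of 2.22 Å for C4-C9 was 0.04 Å too short, which counts as a hit.

How high does this saddle point lie? Before any energy the convention has to be fixed: energies are given in free energy (harmonic, 1 M) at ωB97M-V/def2-TZVP//B3LYP-D3(BJ)/def2-SVP in the gas phase, unless something else is named, and a barrier is counted from the separated molecules. The product side comes out at a -35.2 kcal/mol reaction energy in free energy (harmonic, 1 M) between the separate, relaxed molecules of the two sides at ωB97M-V/def2-TZVP//B3LYP-D3(BJ)/def2-SVP in the gas phase. The climb to the saddle point amounts to a 23.7 kcal/mol barrier in free energy (harmonic, 1 M) above the separated molecules at ωB97M-V/def2-TZVP//B3LYP-D3(BJ)/def2-SVP in the gas phase. On the height, the blind forecast of 24.0 kcal/mol for the barrier in free energy (harmonic, 1 M) above the separated molecules at ωB97M-V/def2-TZVP//B3LYP-D3(BJ)/def2-SVP in the gas phase was 0.3 kcal/mol too high, which counts as a hit.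

What remains is how far the bonds have come at that point, which needs a measure: the bond orders are of Wiberg's kind, in the IAO basis and the charges are IAO charges, at B3LYP-D3(BJ)/def2-SVP. By that measure C7-C1 has covered 29% of the way to its product bond order at the transition state, and C4-C9 has covered 32% of the way to its product bond order. The computed average says that on average the two forming bonds stand at 31% of their change in bond order. Concerning where the saddle point lies, the blind forecast that the transition state would be early holds: the saddle point is early.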